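What could a forecaster see here, and what could it not? It saw the drawn structures, the bonds that change, the level and the medium, and it saw no number from any calculation. The reaction as drawn is `c1(-c2ccccc2C#N)cccc(c1)-c1cnc2n1[n:7]cc(C)n2.C=C[CH2:6][Br:4]>>c1cc(-c2ccccc2C#N)cc(c1)-c1cnc2n1[n+:7]([CH2:6]C=C)cc(C)n2.[Br-:4]`. The change drawn is a halide displacement at carbon by the ring nitrogen of a pyridine-type ring. N7-C6 forms and C6-Br4 breaks. The left side holds two neutral molecules, and the right side holds a cation and a bromide anion.

What can be reasoned from that alone? The forecaster pictured N7 using its in-plane lone pair to attack C6 from the back. It reasoned that only the ions' own attraction would stabilise the growing charge separation. The vinyl group should help somewhat at C6, and the forecaster thought that carbon open to attack. N7 was thought to be a poor nucleophile in an electron-poor fused ring. The forecaster thought the aryl group would get in the way of the approach, though it could twist away. The large ring system should spread the positive charge and attract the departing bromide. The forecaster reasoned that bringing two molecules together would add a free-energy cost to the electronic barrier. It pictured a late, ion-pair-like transition state. The forecaster expected a stretched C6-Br4 and a forming N7-C6 fairly close to a full bond.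

Each of these expectations needs a number to test it, and each number needs a stated origin. The source of the energies and structures is OrbMol v2, a neural network potential. Gas-phase free energy (298 K and 1 atm, low modes after Grimme) is meant, measured from the isolated molecules, where nothing else is named.

Where do the two atoms of the new bond stand at the transition state? The optimised structure shows an N7-C6 separation of 1.83 Å in the transition state, and the guess of 2.00 Å for N7-C6 is 0.17 Å longer than the calculated value. For comparison, the product has N7-C6 of length 1.49 Å at the path's end.

And what of the bond that breaks? The reactant has C6-Br4 at 1.96 Å at the path's start. The saddle point shows C6-Br4 measuring 2.74 Å in the transition state. The guess of 2.55 Å for C6-Br4 is 0.19 Å shorter than the calculated value.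

Distances alone do not say how much bonding is present, so a second measure is needed. GFN2-xTB supplied the Wiberg bond orders and the charges. What do the two changing bonds amount to at the saddle point? The calculation assigns a bond order of 0.54 for N7-C6 in the transition state and a bond order of 0.24 for C6-Br4.

One question remains, and it is the one the structures were asked to answer from the outset: how high is this step? The calculation arrives at a barrier of 48.1 kcal/mol, and the blind guess of 32.0 kcal/mol for the barrier lies 16.1 kcal/mol under the calculated value. The path was followed from one initial conformer. The potential approximates ωB97M-V/def2-TZVPD.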